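How close can someone get to this step's barrier and bond lengths just by looking at the structures?

Let us begin with what the forecaster could see: the structures, the bonds that change, the level, the medium and what was asked. It could see no number of the calculation. Here is the step as drawn: `C[S@@:1]([CH2:4][CH3:9])=[N:6]S(=O)(=O)c1ccc(Br)cc1>>[CH2:9]=[CH2:4].C[S:1][NH:6]S(=O)(=O)c1ccc(Br)cc1`. Read the left side slowly. S1 carries a methyl group, an ethyl group attached through C4, and a double bond to N6. N6 carries a sulfonyl group on a bromophenyl ring, and H9 stands on C9, the end carbon of the ethyl group. Three bonds are marked: H9-N6 forms, H9-C9 breaks and C4-S1 breaks. On the right side, S1 keeps its methyl group and its bond to N6.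

As drawn, from left to right, this step is a syn elimination of a sulfilimine over five centres, the nitrogen taking the beta hydrogen, giving an alkene and a sulfenamide.

Now follow the forecaster's reasoning. The forecaster reasoned that the arenesulfonyl group would blunt the basicity of N6 and make abstraction of H9 harder. It thought that the same group should stabilise the negative charge developing on nitrogen. The forecaster inferred its barrier from these two opposing effects and from the single cyclic step. The forecaster expected H9 to stand roughly midway between C9 and N6 because carbon-hydrogen and nitrogen-hydrogen bonds should be of comparable strength. It guessed a length for each of these two bonds. The forecaster concluded that the new double bond would be only partly formed and that the transition state would be central.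

With that in mind, let us walk along the path, taking the geometry to begin with. The hydrogen starts out on carbon, with H9-C9 measuring 1.10 Å at the reactant end of the path. The optimised saddle point has H9-C9 measuring 1.28 Å at the transition state. The forecast of 1.38 Å for H9-C9 was 0.10 Å too long, which counts as a hit.

Turn now to the nitrogen side, where the path ends with H9-N6 measuring 1.03 Å at the product end of the path. For that same bond the transition state has H9-N6 measuring 1.42 Å at the transition state. Concerning this bond, the forecast of 1.32 Å for H9-N6 was 0.10 Å too short, which counts as a hit.

On the sulfur side the path opens with C4-S1 measuring 1.83 Å at the reactant end of the path, and the transition state has C4-S1 measuring 2.41 Å at the transition state.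

Lengths alone leave a question open: how far have the bonds come at the saddle point? Bond orders are Wiberg bond orders in the IAO basis and charges are IAO charges, at B3LYP-D3(BJ)/def2-SVP. The saddle point carries H9-N6 with a bond order of 0.35 at the transition state, H9-C9 with a bond order of 0.54 and C4-S1 with a bond order of 0.45. Between the two carbons it has C9-C4 with a bond order of 1.37. On average the three forming and breaking bonds stand at 45% of their change in bond order, and the calculation adds a synchronicity of 0.92 at the transition state. The blind forecast that the transition state would be central holds: the saddle point is central.

Next, look along the route as a whole. The path has a single stage, and along the path H9-C9 and H9-N6 change together. The charges deserve a glance too. Sulfur starts with 0.87 e on S1 at the reactant end of the path and reaches 0.53 e on S1 at the transition state. The carbon leaving it starts with -0.33 e on C4 at the reactant end of the path and reaches -0.21 e on C4 at the transition state.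

That leaves the energy, which the student asked about at the outset. Energies are given in electronic energy with zero-point energy at ωB97M-V/def2-TZVP//B3LYP-D3(BJ)/def2-SVP in the gas phase, unless something else is named, and a barrier is counted from the minimum at the reactant end of the path. Over the whole step the balance is a reaction energy of -0.6 kcal/mol in electronic energy with zero-point energy between the minima at the two ends of the path at ωB97M-V/def2-TZVP//B3LYP-D3(BJ)/def2-SVP in the gas phase. For the climb itself, several methods can be compared on one set of structures. With the saddle point and the minima on both sides kept as optimised at B3LYP-D3(BJ)/def2-SVP, the barrier in electronic energy with zero-point energy above the minimum at the reactant end of the path in the gas phase comes to 18.5 kcal/mol at B3LYP-D3(BJ)/def2-SVP, 22.2 kcal/mol at B3LYP-D3(BJ)/6-31G(d), 29.3 kcal/mol at M06-2X/def2-TZVP, 20.9 kcal/mol at PBE0-D3(BJ)/def2-SVP and 30.7 kcal/mol at ωB97M-V/def2-TZVP. The blind forecast of 28.0 kcal/mol for the barrier in electronic energy with zero-point energy above the minimum at the reactant end of the path at ωB97M-V/def2-TZVP//B3LYP-D3(BJ)/def2-SVP in the gas phase was 2.7 kcal/mol too low.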